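How far along its path does the saddle point of the step `C/[N:5]=[N+:3](\C)[N-:8]C(=O)C(F)(F)F.C/[CH:9]=[CH:7]/CC#N>>C[N:5]1[N:3](C)[N:8](C(=O)C(F)(F)F)[C@H:9](C)[C@H:7]1CC#N` lie, and where does that place this step among the steps of its class?

At the saddle point the reacting atoms form a ring of five atoms, N5, N3, N8, C9 and C7, and the transition state is the endo one. Three of these atoms are the nitrogen chain of the azimine `C/[N:5]=[N+:3](\C)[N-:8]C(=O)C(F)(F)F`, and two are the alkene carbons of the alkene `C/[CH:9]=[CH:7]/CC#N`. The step drawn here, read from left to right, is a 1,3-dipolar cycloaddition of an azimine to an alkene.

Take the azimine from one end of its chain to the other. N5 carries a methyl group and is drawn with a double bond to N3. N3 carries a second methyl group and the formal positive charge. N8 carries the formal negative charge and bears a trifluoroacetyl group, with the carbonyl carbon bonded directly to N8 and the trifluoromethyl group on that carbonyl carbon.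

Now the alkene. C9 bears a methyl group and one hydrogen. C7 bears one hydrogen and a cyanomethyl group, with a methylene carbon bonded directly to C7 and the cyano group on that methylene carbon.

Two bonds form. The new bond N5-C7 joins the nitrogen end with the methyl group to the alkene carbon with the cyanomethyl group. The new bond N8-C9 joins the nitrogen end with the trifluoroacetyl group to the alkene carbon with the methyl group. No bond breaks as drawn. N5-N3 drops to a single bond, and C7-C9 drops to a single bond. N3-N8 is drawn as a single bond on both sides of the arrow.

The product `C[N:5]1[N:3](C)[N:8](C(=O)C(F)(F)F)[C@H:9](C)[C@H:7]1CC#N` is a saturated ring of five atoms, three of them nitrogen and two of them carbon, and it carries no formal charges. Every substituent stays on the atom that bore it in the reactants: a methyl group on each of N5 and N3, the trifluoroacetyl group on N8, the methyl group on C9 and the cyanomethyl group on C7. C7 and C9 are stereocentres in the product, each with one hydrogen.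

Energies are electronic, at B3LYP-D3(BJ)/def2-SVP in the gas phase, counted from the complex of the two partners; how far a bond has come means the share made of its change in Wiberg bond order between the path's two ends. This step's barrier is 13.8 kcal/mol and its reaction energy -31.4 kcal/mol. The saddle point in numbers: N5-C7 2.10 Å (bond order 0.42) and N8-C9 2.09 Å (bond order 0.37). On the mean the two forming bonds have come 41% of their way at the saddle point; the 45 steps of its class computed alike show a median of 39%, eight of ten between 35% and 41%: this step lies at the upper edge of that span, within a point of its end. Of these steps the half with a reaction energy of -26.9 kcal/mol or under has its saddle points at a median of 38%, the other half at 40%: in this class the bonds have come less far at the saddle points of the more downhill steps; this step is of the more downhill half. Three classes computed alike, in the order of their median reaction energies, each with that median and with the median of how far the bonds have come at its saddle points: a 1,3-dipolar cycloaddition of a sulfine (a thiocarbonyl oxide) to an alkyne, 405 steps: -57.5 kcal/mol, 30%; this step's class, 45 steps: -26.9 kcal/mol, 39%; a 1,5-electrocyclisation of a vinyldiazo compound to a 3H-pyrazole, 58 steps: -2.4 kcal/mol, 41%. In this step's class the bonds have come within 4 points of the class's median in eight of ten or more of the steps: so much to allow for on a next step of the class; less far the more downhill that next step is. At the more reliable ωB97M-V/def2-TZVP the median reaction energy for the 1,3-dipolar cycloaddition of a sulfine to an alkyne would be about -50 kcal/mol in place of -57.5 kcal/mol. At ωB97M-V/def2-TZVP the median reaction energy for the 1,5-electrocyclisation of a vinyldiazo compound to a 3H-pyrazole would be about -9 kcal/mol in place of -2.4 kcal/mol.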